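In the reaction `O=C(O)O[C:2](O)=[O:9].C=[CH2:8]>>C=[CH:8][C:2](O)(OC(=O)O)[OH:9]`, C2 is a carbonyl carbon with O9 as its double-bonded oxygen, and a hydroxyl group and a bridging oxygen sit on it; across that bridge stands a second carbonyl carbon with its own hydroxyl group. Sorted by what happens to the bonds, this step stands with steps that start from two molecules, from a public data set, recomputed at one level, in which likewise a carbon-carbon bond forms, a hydrogen-oxygen bond forms, a carbon-hydrogen bond breaks and a carbon-oxygen double bond becomes a single bond. The sorting looks at the changing bonds and at which of them share an atom, at nothing beyond in the molecules; the members hold up to 10 non-hydrogen atoms. The molecule `O=C(O)O[C:2](=[O:9])O` consists of two hydroxycarbonyl groups joined through one oxygen, and `C=[CH2:8]` is ethene: C8 bears H8 and one further hydrogen and is double-bonded to a methylene end. Between the two molecules, C2-C8 forms as the new carbon-carbon bond, C8-H8 breaks, O9-H8 forms as the new oxygen-hydrogen bond, and C2-O9 drops to a single bond. At the saddle point the reacting atoms C2, C8, H8 and O9 form a ring of four atoms. In the product `C=[CH:8][C:2](O)([OH:9])OC(=O)O`, C2 bears four single bonds: to C8, to O9, to its original hydroxyl oxygen and to the bridging oxygen. O9 is now a hydroxyl oxygen carrying the former H8, and C8 bears C2 where H8 stood, forming a vinyl group with its methylene end. In this class two molecules meet at the saddle point; its barriers here are measured from the separated molecules, at B3LYP-D3(BJ)/def2-SVP, gas phase, on that level's own geometries and harmonic frequencies. The zero-point energy is the vibrational energy left at absolute zero; the saddle point's share less the starting point's is added to the electronic barrier. This step's barrier goes from 71.2 kcal/mol in electronic energy to 69.0 kcal/mol with zero-point energy: by -2.2 kcal/mol. 86 steps counted for the class: a median correction of -2.0 kcal/mol, four in five between -2.9 kcal/mol and -1.0 kcal/mol; this step's correction lies inside that range. For a further step of the class: its electronic barrier less 2.0 kcal/mol, margin 1.0 kcal/mol: enough in at least four of five counted steps. Here: 71.2 kcal/mol less 2.0 kcal/mol leaves 69.2 kcal/mol, against 69.0 kcal/mol computed: 0.2 kcal/mol apart, inside the margin.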